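`O=[N+]([O-])c1ccc([C:1]#[N+:3][O-:2])cc1.N#C[C:7]#[C:9]C#N`

C1 carries a nitrophenyl ring and is joined to N3, and N3 is joined to O2: `O=[N+]([O-])c1ccc([C:1]#[N+:3][O-:2])cc1`. In the other molecule C7 and C9 share a triple bond, and each of them carries a cyano group: `N#C[C:7]#[C:9]C#N`. The drawn product is `N#C[c:7]1[c:1](-c2ccc([N+](=O)[O-])cc2)[n:3][o:2][c:9]1C#N`. Its ring has five atoms, namely C1, N3, O2, C9 and C7, and the nitrophenyl ring and both cyano groups stay where they were.

As drawn, from left to right, this step is a 1,3-dipolar cycloaddition of a nitrile oxide to an alkyne. Two bonds form, C1-C7 and O2-C9.

How easy should this addition be? From the structures one would expect the two cyano groups to drain the triple bond and lower its empty orbital. The forecaster reasoned that this should make the alkyne a highly reactive partner. The forecaster thought the nitro group would make the nitrile oxide somewhat poorer, but it judged the acceptor character of the alkyne to weigh more. A linear alkyne should also distort cheaply into a bent geometry. The forecaster concluded that this pair should react with ease, though over a real barrier.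

And how much energy should the step set free? The forecaster argued that a triple bond and the cumulated pi system of the dipole would give way to two new sigma bonds and an aromatic ring. It expected further relief from the high energy of an alkyne flanked by two cyano groups. It concluded that the step should run downhill.

How high is the barrier, then? What follows is electronic energy at ωB97M-V/def2-TZVP on geometries from B3LYP-D3(BJ)/def2-SVP in the gas phase, with each barrier counted from the separated molecules, wherever nothing else is named. The calculation finds a barrier of 11.6 kcal/mol above the separated molecules, in electronic energy at ωB97M-V/def2-TZVP//B3LYP-D3(BJ)/def2-SVP in the gas phase. The blind forecast of 8.0 kcal/mol for the barrier in electronic energy above the separated molecules at ωB97M-V/def2-TZVP//B3LYP-D3(BJ)/def2-SVP in the gas phase was 3.6 kcal/mol too low.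

Does the answer depend on the starting point? The two partners also form a complex, and that zero brings a barrier of 15.7 kcal/mol above the complex of the two partners, in electronic energy at ωB97M-V/def2-TZVP//B3LYP-D3(BJ)/def2-SVP in the gas phase.

How far apart do the two zeros lie on the level of the geometries? Counted from the complex of the two partners the barrier in electronic energy at B3LYP-D3(BJ)/def2-SVP in the gas phase is 6.0 kcal/mol higher than counted from the separated molecules. The depth of the complex is no sharp number here: in a double-zeta basis close partners borrow each other's basis functions, and that lowers both the complex and the transition state by a few kcal/mol against the separated molecules.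

What do other levels make of the same structures? One set of structures, the saddle point and the minima on both sides as optimised at B3LYP-D3(BJ)/def2-SVP, gives a barrier in electronic energy above the separated molecules in the gas phase of 9.7 kcal/mol at B3LYP-D3(BJ)/def2-SVP, 7.7 kcal/mol at B3LYP-D3(BJ)/6-31G(d), 11.4 kcal/mol at B3LYP-D3(BJ)/def2-TZVP, 15.2 kcal/mol at M06-2X/def2-TZVP and 11.6 kcal/mol at ωB97M-V/def2-TZVP.

Each of these can be set against the level of the geometries. In one direction, in electronic energy in the gas phase, the change from B3LYP-D3(BJ)/def2-SVP to B3LYP-D3(BJ)/6-31G(d)//B3LYP-D3(BJ)/def2-SVP lowers the barrier, counted from the separated molecules, by 2.0 kcal/mol. In the other, in electronic energy in the gas phase, the change from B3LYP-D3(BJ)/def2-SVP to B3LYP-D3(BJ)/def2-TZVP//B3LYP-D3(BJ)/def2-SVP raises the barrier, counted from the separated molecules, by 1.7 kcal/mol. The same direction holds for the remaining hybrid functional: in electronic energy in the gas phase, the change from B3LYP-D3(BJ)/def2-SVP to M06-2X/def2-TZVP//B3LYP-D3(BJ)/def2-SVP raises the barrier, counted from the separated molecules, by 5.5 kcal/mol.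

Does a continuum medium change the picture? For acetonitrile, going from the gas phase to a conductor-like polarizable continuum model of acetonitrile at B3LYP-D3(BJ)/def2-SVP, in electronic energy, moves the barrier, counted from the separated molecules, by 0.1 kcal/mol: the two values count as about the same. The second model of that medium reads alike: going from the gas phase to the SMD (solvation model based on density) continuum model of acetonitrile at B3LYP-D3(BJ)/def2-SVP, in electronic energy, moves the barrier, counted from the separated molecules, by 0.1 kcal/mol: the two values count as about the same. For toluene, going from the gas phase to a conductor-like polarizable continuum model of toluene at B3LYP-D3(BJ)/def2-SVP, in electronic energy, moves the barrier, counted from the separated molecules, by 0.1 kcal/mol: the two values count as about the same. The second model of toluene stands apart: going from the gas phase to the SMD (solvation model based on density) continuum model of toluene at B3LYP-D3(BJ)/def2-SVP, in electronic energy, raises the barrier, counted from the separated molecules, by 1.3 kcal/mol.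

Where does the step lead? It ends with a reaction energy that comes to -77.8 kcal/mol between the minima at the two ends of the path, in electronic energy at ωB97M-V/def2-TZVP//B3LYP-D3(BJ)/def2-SVP in the gas phase. The geometry's own level shows a reaction energy that comes to -67.1 kcal/mol between the minima at the two ends of the path, in electronic energy at B3LYP-D3(BJ)/def2-SVP in the gas phase. The calculation adds a reaction energy that comes to -82.0 kcal/mol between the separate, relaxed molecules of the two sides, in electronic energy at ωB97M-V/def2-TZVP//B3LYP-D3(BJ)/def2-SVP in the gas phase. The blind forecast of -76.0 kcal/mol for the reaction energy in electronic energy between the separate, relaxed molecules of the two sides at ωB97M-V/def2-TZVP//B3LYP-D3(BJ)/def2-SVP in the gas phase was 6.0 kcal/mol too high.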